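The chloroacetyl group, the methoxyethynyl group and the cyclic carbamate stay untouched on both sides of the step. I write the step out: `COC#C[C@@]1(C)O[C@@H]2OC(=O)N(C(=O)CCl)[C@@H]2C[C:3]1=[O:1].[IrH+:5]<-1<-2<-3<-4<-5([O:4]CC[NH:6]1C)<-[c-]1(C)[c]5([c]2(C)[c]4(C)[c]13C)C>>COC#C[C@@]1(C)O[C@@H]2OC(=O)N(C(=O)CCl)[C@@H]2C[C@H:3]1[OH:1].[Ir+:5]<-1<-2<-3<-45(<-[c]6(C)[c-]4(C)[c]1([c]3([c]62C)C)C)[N:6](C)CC[O:4]5`. The step is the reduction of a carbonyl group by an iridium hydride and the amine bound beside it. I read the metal first. The ligands of Ir5 at the start include pentamethylcyclopentadienyl and an amino alkoxide. A chain of two carbons joins O4 to N6, and N6 also carries a methyl group. That chain closes a ring through Ir5. I count the charges next. The whole is neutral, as the charges drawn on the metal and on its ring cancel. A neural network potential named OrbMol v2 yielded both energies and geometries. Now I turn to the ketone. C3 sits in the oxygen-containing ring, between a methylene and the carbon bearing the methyl and the alkyne. At the end it carries a hydroxyl group and H5, and it is a stereocentre. I track the moving atoms. As drawn, C3-H5 and O1-H6 form, and Ir5-H5 and N6-H6 break. Do the partners part company? At the start and at the end the two drawn molecules lie together as one complex. Do both hydrogens travel in step, or does one go first? At the transition state the hydride lies nearer to carbon than to the metal but still bridges both, and the proton is on the move. I follow H5. Ir5-H5 goes from 1.59 Å in the starting form to 2.01 Å at the top of the barrier. C3-H5 is 1.22 Å at the top of the barrier and 1.10 Å in the final form. I follow H6. N6-H6 runs from 1.02 Å in the starting form to 1.13 Å at the top of the barrier. O1-H6 is 0.97 Å in the final form. No length is given for O1-H6 in the transition structure, where the method is less certain. What happens to the carbonyl? O1-C3 moves from 1.21 Å through 1.32 Å at the top of the barrier to 1.41 Å. What happens to the chelate on the metal? At the top of the barrier Ir5-N6 measures 2.11 Å; it is 2.18 Å in the starting form and 1.94 Å in the final form. At the top of the barrier Ir5-O4 is 2.01 Å; it is 2.08 Å in the starting form and 1.99 Å in the final form. How straight are the two paths? The angle Ir5-H5-C3 is 150° at the top of the barrier; the angle N6-H6-O1 measures 169° at the top of the barrier. What does the step cost? OrbMol v2 imitates ωB97M-V/def2-TZVPD; a small network taught at this level on similar steps corrected the electronic energies. Zero-point energy is missing from the electronic energies, and a hydrogen moves in this step. Gas-phase electronic energy is meant, counted from the starting minimum. I read off a 14.0 kcal/mol barrier. One conformer and arrangement of the partners was followed, and a lower one may exist. Where does it land? The step ends 1.9 kcal/mol below its start. I also note 15.9 kcal/mol for the reverse step.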